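How high is the barrier of the step `CC[C:8]1=[CH:3][CH:7]=[CH:1][S:6][C:4]1(C)C>>CC[C:8](/[CH:3]=[CH:7]\[CH:1]=[S:6])=[C:4](C)C`, and how does the quoted number depend on the kind of energy and the level of theory?

S6-C4 breaks. S6-C1 rises to a double bond, C4-C8 rises to a double bond and C3-C7 rises to a double bond. C8-C3 drops to a single bond and C7-C1 drops to a single bond. The ring of `CC[C:8]1=[CH:3][CH:7]=[CH:1][S:6][C:4]1(C)C` has six atoms, S6, C1, C7, C3, C8 and C4, with two methyl groups on C4 and an ethyl group on C8. In `CC[C:8](/[CH:3]=[CH:7]\[CH:1]=[S:6])=[C:4](C)C` the chain ends in S6, double-bonded to C1, and the two methyl groups stand on C4, double-bonded to C8. The step drawn here, read from left to right, is a six-electron ring opening of a 2H-thiopyran, in which the bond from sulfur to the saturated ring carbon breaks, to an open-chain thiocarbonyl compound with a cis middle double bond.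

Three questions are open. How high does the saddle point stand above the reactant? Where does the barrier stand in each kind of energy? What does each level of theory give on the same geometries?

Unless something else is named, an energy here is an electronic energy at ωB97M-V/def2-TZVP on geometries from B3LYP-D3(BJ)/def2-SVP in the gas phase and a barrier is counted from the reactant at its lowest located minimum. For this ring opening, the calculation finds a 32.0 kcal/mol barrier above the reactant at its lowest located minimum, in electronic energy at ωB97M-V/def2-TZVP//B3LYP-D3(BJ)/def2-SVP in the gas phase.

Now the kinds of energy, starting from that bare electronic value. The next kind brings in the zero-point energy, and the step then shows a 30.5 kcal/mol barrier above the reactant at its lowest located minimum, in electronic energy with zero-point energy at ωB97M-V/def2-TZVP//B3LYP-D3(BJ)/def2-SVP in the gas phase. Enthalpy comes next, with a 30.7 kcal/mol barrier above the reactant at its lowest located minimum, in enthalpy at ωB97M-V/def2-TZVP//B3LYP-D3(BJ)/def2-SVP in the gas phase.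

The free energy of activation is the difference in free energy between the transition state and the reactant, each in its standard state. The harmonic treatment yields a 30.0 kcal/mol barrier above the reactant at its lowest located minimum, in free energy (harmonic, 1 atm) at ωB97M-V/def2-TZVP//B3LYP-D3(BJ)/def2-SVP in the gas phase. Treating the low modes separately yields a 30.1 kcal/mol barrier above the reactant at its lowest located minimum, in free energy (low modes after Grimme, 1 atm) at ωB97M-V/def2-TZVP//B3LYP-D3(BJ)/def2-SVP in the gas phase. A change of standard state comes last: the harmonic treatment then yields a 30.0 kcal/mol barrier above the reactant at its lowest located minimum, in free energy (harmonic, 1 M) at ωB97M-V/def2-TZVP//B3LYP-D3(BJ)/def2-SVP in the gas phase. The same change with the low modes treated separately yields a 30.1 kcal/mol barrier above the reactant at its lowest located minimum, in free energy (low modes after Grimme, 1 M) at ωB97M-V/def2-TZVP//B3LYP-D3(BJ)/def2-SVP in the gas phase.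

What happens when the structures stay as they are and the electronic energy alone is taken at other levels? With the saddle point and the minima on both sides kept as optimised at B3LYP-D3(BJ)/def2-SVP, the barrier in electronic energy above the reactant at its lowest located minimum in the gas phase comes to 23.5 kcal/mol at B3LYP-D3(BJ)/def2-SVP, 22.5 kcal/mol at B3LYP-D3(BJ)/6-31G(d), 29.9 kcal/mol at M06-2X/6-31G(d), 29.7 kcal/mol at ωB97X-D/def2-SVP and 32.0 kcal/mol at ωB97M-V/def2-TZVP. Two of these levels can be set against the level of the geometries. For the first of them, in electronic energy in the gas phase, the change from B3LYP-D3(BJ)/def2-SVP to M06-2X/6-31G(d)//B3LYP-D3(BJ)/def2-SVP raises the barrier, counted from the reactant at its lowest located minimum, by 6.4 kcal/mol. For the second, in electronic energy in the gas phase, the change from B3LYP-D3(BJ)/def2-SVP to ωB97X-D/def2-SVP//B3LYP-D3(BJ)/def2-SVP raises the barrier, counted from the reactant at its lowest located minimum, by 6.2 kcal/mol.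

The open-chain product lies at the far end of the path. The step has a reaction energy that comes to 23.9 kcal/mol between the minima at the two ends of the path, in electronic energy at ωB97M-V/def2-TZVP//B3LYP-D3(BJ)/def2-SVP in the gas phase. It also has a reaction energy that comes to 18.2 kcal/mol between the minima at the two ends of the path, in electronic energy at B3LYP-D3(BJ)/def2-SVP in the gas phase.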